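Student: How high is the barrier for nitrogen loss from this bicycle, and how does the number move when the level of theory is changed?

Tutor: Let us begin with the structure, `CO[C@@H]1[C@@H](C#N)[C@@H:5]2[N:2]=[N:1][C@H:7]1[CH:3]=[N:8]2`. Two bridgehead carbons, C5 and C7, are tied together by three bridges. One bridge is the azo unit N1-N2, with N1 bonded to C7 and N2 bonded to C5. The second bridge runs from C7 through C3 to N8 and on to C5, and it holds a carbon-nitrogen double bond. The third bridge consists of two saturated carbons; the one next to C7 bears a methoxy group, and the one next to C5 bears a cyano group. So each bridgehead has a substituted carbon as its neighbour.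

Now the products, `CO[C@@H]1[C@@H](C#N)[CH:5]=[N:8][CH:3]=[CH:7]1` and `[N:1]#[N:2]`. C7-N1 breaks and N2-C5 breaks, which sets the azo unit free as dinitrogen. N1-N2 rises to a triple bond; in what remains, C7-C3 rises to a double bond, N8-C3 drops to a single bond, and C5-N8 rises to a double bond. The six-membered ring that is left carries the methoxy and cyano groups untouched on its two saturated carbons.

That is as much as the drawing tells. What does it cost to reach the saddle point, and what is released on the way to the separate products? A word on conventions is due here: what follows is electronic energy at B3LYP-D3(BJ)/def2-SVP in the gas phase wherever nothing else is named, with each barrier counted from the reactant at its lowest located minimum. For the climb the calculation gives a barrier of 7.1 kcal/mol in electronic energy above the reactant at its lowest located minimum at B3LYP-D3(BJ)/def2-SVP in the gas phase. For the whole step it gives a reaction energy of -31.1 kcal/mol in electronic energy between the separate, relaxed molecules of the two sides at B3LYP-D3(BJ)/def2-SVP in the gas phase.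

What happens with another functional in the same basis set? The calculation then gives a barrier of 10.0 kcal/mol in electronic energy above the reactant at its lowest located minimum at M06-2X/def2-SVP//B3LYP-D3(BJ)/def2-SVP in the gas phase. Set against the geometry's own level, going from B3LYP-D3(BJ)/def2-SVP to M06-2X/def2-SVP//B3LYP-D3(BJ)/def2-SVP, in electronic energy in the gas phase, raises the barrier, counted from the reactant at its lowest located minimum, by 2.9 kcal/mol. The step as a whole comes out with a reaction energy of -32.8 kcal/mol in electronic energy between the separate, relaxed molecules of the two sides at M06-2X/def2-SVP//B3LYP-D3(BJ)/def2-SVP in the gas phase.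

And with the third functional and its own basis set? Here the calculation gives a barrier of 10.7 kcal/mol in electronic energy above the reactant at its lowest located minimum at ωB97M-V/def2-TZVP//B3LYP-D3(BJ)/def2-SVP in the gas phase, and for the whole step a reaction energy of -34.2 kcal/mol in electronic energy between the separate, relaxed molecules of the two sides at ωB97M-V/def2-TZVP//B3LYP-D3(BJ)/def2-SVP in the gas phase. As for the shift, going from B3LYP-D3(BJ)/def2-SVP to ωB97M-V/def2-TZVP//B3LYP-D3(BJ)/def2-SVP, in electronic energy in the gas phase, raises the barrier, counted from the reactant at its lowest located minimum, by 3.6 kcal/mol.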